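`CC(C)/[CH:7]=[S+:3]/[O-:6].CC/[CH:9]=[CH:8]\C>>CC[C@H:9]1[O:6][S:3][C@@H:7](C(C)C)[C@H:8]1C`

`CC(C)/[CH:7]=[S+:3]/[O-:6].C/[CH:8]=[CH:9]\C(F)(F)F>>CC(C)[C@H:7]1[S:3][O:6][C@@H:9](C(F)(F)F)[C@H:8]1C`

As drawn, from left to right, either reaction is a 1,3-dipolar cycloaddition of a sulfine (a thiocarbonyl oxide) to an alkene.

Common to both reactions is the sulfine, which carries an isopropyl group on C7; C7 is doubly bonded to S3, and S3 bears O6, with the formal positive charge on S3 and the formal negative charge on O6. Common as well is the methyl group on C8 of the alkene partner, whose double bond joins C8 to C9, with its two substituents drawn cis. In the ethyl member and in the trifluoromethyl member alike, two bonds form: C7-C8 joins the sulfine carbon to the methyl-bearing alkene carbon, and O6-C9 joins the sulfine oxygen to the other alkene carbon. No drawn bond breaks. C7-S3 drops to a single bond, and C8-C9 drops to a single bond. The one group that differs stands on C9: an ethyl group in the ethyl member, a trifluoromethyl group in the trifluoromethyl member. C9 gains a bond, which places the changed group directly on a reacting atom. Each product is a saturated five-membered ring of C7, S3, O6, C9 and C8, with sulfur and oxygen adjacent; the isopropyl group stands on C7, the methyl group on C8, and the ethyl or trifluoromethyl group on C9.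

No lower barrier is named where the two lie within 1.0 kcal/mol; the two barriers have the same kind of zero: the separated molecules; no structure is optimised anew in the solvent model: the geometries are the gas-phase ones; the numbers compared are electronic energies at B3LYP-D3(BJ)/def2-SVP.

The ethyl member comes to a barrier of 7.4 kcal/mol in the gas phase, the trifluoromethyl member to one of 8.9 kcal/mol: the ethyl member has the lower barrier, by 1.5 kcal/mol.

The ethyl member's barrier stands at 9.5 kcal/mol and the trifluoromethyl member's at 10.7 kcal/mol in a conductor-like polarizable continuum model of acetonitrile: the ethyl member has the lower barrier, by 1.2 kcal/mol.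

Between the gas phase and the conductor-like model of acetonitrile the two barriers move by +2.1 kcal/mol (the ethyl member) and +1.8 kcal/mol (the trifluoromethyl member); the gap, the trifluoromethyl member's barrier less the ethyl member's, goes from +1.5 kcal/mol to +1.2 kcal/mol: a move of 0.3 kcal/mol.

Taking the counted pairs of the class together, 436 pairs of 356 reactions, a gap moves by 0.7 kcal/mol in the median where a barrier moves by 2.2 kcal/mol (sizes alone), and by 1.1 kcal/mol or less in eight pairs of ten; 297 of the pairs have a gap that is called in the gas phase: in the conductor-like model of acetonitrile the order is kept in 252 of these, turned round in none and too close to call in 45; this pair is among those counted.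

For a further pair of this class, what the gap is in the gas phase serves as the estimate in the conductor-like model of acetonitrile, and eight of ten stay within 1.1 kcal/mol of that; the barriers themselves move at least twice as far: 2.2 kcal/mol in the median against 0.7 kcal/mol; how true the continuum model is lies outside these numbers.

The gap of this pair moves by 0.3 kcal/mol, which lies within the 1.1 kcal/mol that covers eight cases of ten; the order of the two holds, with the ethyl member the lower in the gas phase as in the conductor-like model of acetonitrile.

How often such an estimate holds was counted on some computed cases of the class; for further cases it may hold less often.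

Oxidised sulfur needs a larger basis than def2-SVP. B3LYP-D3(BJ)/def2-SVP puts the gas-phase barriers too low: on the same geometries ωB97M-V/def2-TZVP gives 18.6 kcal/mol for the ethyl member and 21.3 kcal/mol for the trifluoromethyl member.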